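`C[Si-:4](C)[S@@H+:3]C`

Let us put the structures on the board and read them slowly. On the left we have a silicon atom, Si4, carrying two methyl groups and a formal negative charge. It is joined to a sulfur atom, S3, which carries a methyl group, the hydrogen H3 and a formal positive charge. The reaction as drawn is `C[Si-:4](C)[S@@H+:3]C>>C[SiH:4](C)[S:3]C`. As drawn, from left to right, this step is a shift of a hydrogen from sulfur to silicon in the Lewis adduct of a silylene with a single thiol molecule, the second half of the insertion into the S-H bond, computed in the gas phase.

Now we read across the arrow. On the right both formal charges are gone, the former H3 is bonded to Si4, and S3 has kept its methyl group and its link to Si4. The two methyl groups on Si4 are drawn the same on both sides as well, so the carbons have no drawn bond to make or break. Let us count bonds atom by atom. S3 goes from three bonds to two, and Si4 goes from three bonds to four. So the drawing asks for two changes: Si4-H3 forms and S3-H3 breaks. Seen from H3, this is a change of partner, with S3 on the left of the arrow and Si4 on the right.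

We need two conventions on the board for what comes next. For the numbers along the way, energies are given in electronic energy at B3LYP-D3(BJ)/def2-SVP in the gas phase and a barrier is counted from the minimum at the reactant end of the path, unless something else is named. Bond orders are Wiberg bond orders in the IAO basis. Along the path the bonds change in one stage.

Let us start walking the path. Our eyes go to S3-H3 and Si4-H3, and in the calculation, at 6% of the stretch of the path in which the bonds change, the electronic energy at B3LYP-D3(BJ)/def2-SVP in the gas phase is 5.7 kcal/mol above the minimum at the reactant end of the path, with Si4-H3 at 2.34 Å (bond order 0.06), S3-H3 at 1.37 Å (0.91).

How high is the pass that H3 has to cross? The calculation gives a barrier of 9.1 kcal/mol at B3LYP-D3(BJ)/def2-SVP in the gas phase, in electronic energy, above the minimum at the reactant end of the path. Beside it we set a barrier of 12.7 kcal/mol at ωB97M-V/def2-TZVP//B3LYP-D3(BJ)/def2-SVP in the gas phase, in electronic energy, above the minimum at the reactant end of the path.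

Where does the transition state lie? The transition state lies at 59% of the stretch of the path in which the bonds change.

And how do we class that position, going by S3-H3 and Si4-H3? Early or late is judged here by the bond orders: on average the two forming and breaking bonds have come 53% of their way at the transition state (early under 40%, late over 60%), which makes it central; the place on the way, in per cent of the stretch, is a second measure.

Now for the path beyond the transition state, with our eyes still on Si4-H3 and S3-H3. At 76% of the stretch of the path in which the bonds change, the electronic energy at B3LYP-D3(BJ)/def2-SVP in the gas phase is 7.5 kcal/mol above the minimum at the reactant end of the path, with Si4-H3 at 1.58 Å (bond order 0.69), S3-H3 at 1.78 Å (0.27).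

From the point at 76% of that stretch the energy has 60.6 kcal/mol yet to fall to the minimum at the product end of the path. The step comes out with a -53.1 kcal/mol reaction energy at B3LYP-D3(BJ)/def2-SVP in the gas phase, in electronic energy, between the minima at the two ends of the path.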